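The forecaster had the drawn structures, the list of bonds that change, and the level and medium of the calculation to come. It had no energy, no length and no bond order. The starting molecule is `CNC(O)C(C)(C)O`, with labels `CN[CH:8]([OH:5])[C:6](C)(C)O`. C8 carries the methylamino group, a hydrogen and the hydroxyl oxygen O5, which bears H5. Its neighbour C6 carries two methyl groups and a hydroxyl group of its own.

What has to happen can be read from the products, `CN[CH:8]=[O:5]` and `C[CH:6](C)O`. C6-C8 breaks, and the molecule falls into two parts. H5-O5 breaks, and C6-H5 forms. C8-O5 rises to a double bond. The reacting atoms O5, H5, C6 and C8 form a ring of four atoms at the transition state.

How high would the barrier be? The forecaster reasoned that the small ring would send the hydrogen along a bent path and would leave the breaking and forming bonds badly aligned. It thought that such a shift with carbon-carbon scission should cost more than a variant with a ring of six. Against this, the forecaster argued that the methylamino group on C8 would push electron density toward the new carbonyl group and would ease the departure of the C6 fragment. The hydroxyl group on C6 was expected to steady the negative character growing on that carbon, while the methyl groups were expected to work against it. The forecaster concluded that the barrier should lie above that of an ordinary polar step and below that of a bare thermal four-centre elimination.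

How would the transition state look? The forecaster reasoned that the carbon fragment would have to be on its way out before the hydrogen could reach C6 across the ring, so it expected a stretched C6-C8. The hydrogen was expected to sit roughly between O5 and C6, somewhat closer to the oxygen, with H5-O5 only partly broken. The forecaster judged that the cleavage would be advanced while the hydrogen transfer would be midway. It assumed a roughly thermoneutral reaction. On this reasoning it guessed a central transition state.

Now the optimised structures, beginning with the carbon-carbon bond. The reactant minimum has a C6-C8 distance of 1.55 Å at the reactant end of the path, and the saddle point has a C6-C8 distance of 2.46 Å at the transition state. The forecast of 2.10 Å for C6-C8 is 0.36 Å shorter than the calculated value.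

Where is the hydrogen? The computed geometry starts from an H5-O5 distance of 0.96 Å at the reactant end of the path and reaches an H5-O5 distance of 1.06 Å at the transition state. On this length, the forecast of 1.30 Å for H5-O5 is 0.24 Å longer than the calculated value. On the other side of the hydrogen, the saddle point shows a C6-H5 distance of 1.81 Å.

How far has each bond come? A word on the measures: the charges are IAO charges and the bond orders are of Wiberg's kind, in the IAO basis, at B3LYP-D3(BJ)/def2-SVP. By these measures C6-C8 has made 77% of its change in bond order at the transition state, and H5-O5 has made 32% of its change in bond order. For the new bond to carbon, C6-H5 has made 21% of its change in bond order. The carbonyl bond in the making has a bond order of 1.21 for C8-O5. In the calculation the three forming and breaking bonds have made 43% of their change in bond order on average. As to the place of the saddle point on the path, the blind forecast that the transition state would be central holds: the saddle point is central.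

What moves at the top? The saddle point has a single imaginary frequency of 1173i cm-1. Within that mode C6-H5 makes up 74% of the stretching of the three forming and breaking bonds in the imaginary mode, and C6-C8 makes up 1% of the stretching of the three forming and breaking bonds in the imaginary mode.

There remains the height of the climb. The convention for the energies is this: barriers are counted from the minimum at the reactant end of the path; unless something else is named they are given in electronic energy, in the gas phase, at M06-2X/def2-TZVP//B3LYP-D3(BJ)/def2-SVP. From end to end, the calculation finds a -6.6 kcal/mol reaction energy in electronic energy between the minima at the two ends of the path at M06-2X/def2-TZVP//B3LYP-D3(BJ)/def2-SVP in the gas phase. The four-membered saddle point stands at a barrier of 74.2 kcal/mol in electronic energy above the minimum at the reactant end of the path at M06-2X/def2-TZVP//B3LYP-D3(BJ)/def2-SVP in the gas phase. The blind forecast of 47.0 kcal/mol for the barrier in electronic energy above the minimum at the reactant end of the path at M06-2X/def2-TZVP//B3LYP-D3(BJ)/def2-SVP in the gas phase lies 27.2 kcal/mol under the calculated value.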